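`COC(OC)[C@H:4]([CH:3]=[CH2:2])[N+:5](C)(C)[O-:1]>>COC(OC)/[CH:4]=[CH:3]/[CH2:2][O:1][N:5](C)C`

`CC(C)C[C@H:4]([CH:3]=[CH2:2])[N+:5](C)(C)[O-:1]>>CC(C)C/[CH:4]=[CH:3]/[CH2:2][O:1][N:5](C)C`

Read from left to right, both reactions drawn here are of one class: each is a [2,3]-Meisenheimer rearrangement of an allylic amine oxide.

One group separates the two structures: the dimethoxymethyl member carries a dimethoxymethyl group on C4, and the isobutyl member carries an isobutyl group at that position. The rest of the drawing is common to both. Each reactant is an amine oxide in which N5 bears a formal positive charge and is bonded to two methyl groups, to O1, which bears a formal negative charge, and to C4. C4 is a stereocentre and also bears a hydrogen and the vinyl group, in which C3 is the inner carbon and C2 the terminal methylene end. In both reactions the C2-O1 bond forms and the C4-N5 bond breaks. C2-C3 drops to a single bond, and C3-C4 rises to a double bond. The varied group is attached directly to C4, an atom that loses a bond, and no bond within the group forms or breaks. Each product is an uncharged open chain running from the dimethylamino nitrogen N5 through O1 to C2, then on to C3 and C4, with the double bond drawn trans and the varied group still on C4.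

Both members' barriers are counted from the reactant at its lowest located minimum; both levels use one set of geometries, optimised at B3LYP-D3(BJ)/def2-SVP; a gap is called only where it is larger than 1.0 kcal/mol; the kind of energy and the medium stay the same throughout: electronic energy, in the gas phase.

The dimethoxymethyl member's barrier stands at 9.5 kcal/mol and the isobutyl member's at 9.8 kcal/mol at B3LYP/def2-SVP, a gap of 0.3 kcal/mol: too close to call.

At B3LYP-D3(BJ)/def2-SVP the calculation gives 8.9 kcal/mol for the dimethoxymethyl member and 10.1 kcal/mol for the isobutyl member, a gap of 1.2 kcal/mol with the dimethoxymethyl member as the lower.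

The change from B3LYP/def2-SVP to B3LYP-D3(BJ)/def2-SVP moves the dimethoxymethyl member's barrier by -0.6 kcal/mol and the isobutyl member's by +0.3 kcal/mol; with its sign, as the isobutyl member's barrier less the dimethoxymethyl member's, the gap reads +0.3 kcal/mol and then +1.2 kcal/mol: a move of 0.9 kcal/mol.

Across 128 counted pairs of 81 reactions in this class, barriers move by 0.7 kcal/mol in the median, gaps by 0.4 kcal/mol, each taken without its sign; in eight of ten pairs the gap moves by 0.6 kcal/mol at most; 71 of the pairs have a gap that is called at B3LYP/def2-SVP: at B3LYP-D3(BJ)/def2-SVP the order is kept in 57 of these, turned round in none and too close to call in 14; this pair is among those counted.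

When a further pair of the class is taken up, take the gap at B3LYP/def2-SVP as the estimate of the gap at B3LYP-D3(BJ)/def2-SVP, usually to within 0.6 kcal/mol; against a gap's 0.4 kcal/mol, a barrier's own median move is 0.7 kcal/mol: more, but not twice as much; these numbers leave aside how near either level comes to the truth.

With 0.9 kcal/mol, the move of this pair's gap lies beyond the allowance of 0.6 kcal/mol; the order of the two is too close to call at B3LYP/def2-SVP and called at B3LYP-D3(BJ)/def2-SVP, with the dimethoxymethyl member the lower.

How often such an estimate holds was counted on some computed cases of the class; for further cases it may hold less often.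

The barriers are better taken from ωB97M-V/def2-TZVP, which on the same geometries gives 19.9 kcal/mol for the dimethoxymethyl member and 20.7 kcal/mol for the isobutyl member.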